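Let us start with the bonds that change in this step: `N#C[C:5]1(C#N)[CH2:9][N:1]1c1ccc(C(F)F)cc1>>N#C[C-:5](C#N)[N+:1](c1ccc(C(F)F)cc1)=[CH2:9]`. C5-C9 breaks. N1-C9 rises to a double bond. And what forms between atoms that were apart? Nothing: no new bond joins two such atoms.

Read the left side with me. N1, C5 and C9 make a three-membered ring. C5 carries two cyano groups, C9 is a methylene carbon, and N1 carries a benzene ring with a difluoromethyl group on it. Now the right side. The three-membered ring is gone, N1 bears a formal plus charge, C5 bears a formal minus charge, and C9 is a methylene end on N1. The step drawn here, read from left to right, is a ring opening of an aziridine to an azomethine ylide.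

Where do the structures behind the energies come from? The saddle point of this step and the minima on both sides were optimised at B3LYP-D3(BJ)/def2-SVP, and those geometries stay as they are for everything you meet today. Every other level is a single point on them. That leaves three open questions. How high is the barrier at each level? What does the reaction energy come to at each level? And how far does the barrier at each single point lie from the barrier at the level of the geometry?

Begin with the convention: energies are given in electronic energy at B3LYP-D3(BJ)/def2-SVP in the gas phase, unless something else is named, and a barrier is counted from the reactant at its lowest located minimum. How high is the saddle point at the level of the geometry? The calculation gives a barrier of 24.7 kcal/mol in electronic energy above the reactant at its lowest located minimum at B3LYP-D3(BJ)/def2-SVP in the gas phase. And the step as a whole? Here you have a reaction energy in electronic energy between the separate, relaxed molecules of the two sides at B3LYP-D3(BJ)/def2-SVP in the gas phase that comes to -0.9 kcal/mol.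

Now the first single point. What does it make of the saddle point? You arrive at a barrier of 33.6 kcal/mol in electronic energy above the reactant at its lowest located minimum at M06-2X/6-31G(d)//B3LYP-D3(BJ)/def2-SVP in the gas phase. For the step as a whole it has a reaction energy in electronic energy between the separate, relaxed molecules of the two sides at M06-2X/6-31G(d)//B3LYP-D3(BJ)/def2-SVP in the gas phase that comes to 8.4 kcal/mol. How far is that barrier from where you started? In electronic energy in the gas phase, the change from B3LYP-D3(BJ)/def2-SVP to M06-2X/6-31G(d)//B3LYP-D3(BJ)/def2-SVP raises the barrier, counted from the reactant at its lowest located minimum, by 8.8 kcal/mol.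

Next comes the second single point. What stands at the saddle point now? Here you find a barrier of 33.0 kcal/mol in electronic energy above the reactant at its lowest located minimum at M06-2X/def2-TZVP//B3LYP-D3(BJ)/def2-SVP in the gas phase. The step as a whole comes out with a reaction energy in electronic energy between the separate, relaxed molecules of the two sides at M06-2X/def2-TZVP//B3LYP-D3(BJ)/def2-SVP in the gas phase that comes to 6.7 kcal/mol. And the shift? In electronic energy in the gas phase, the change from B3LYP-D3(BJ)/def2-SVP to M06-2X/def2-TZVP//B3LYP-D3(BJ)/def2-SVP raises the barrier, counted from the reactant at its lowest located minimum, by 8.3 kcal/mol.

One single point remains. What does the saddle point give there? The calculation arrives at a barrier of 29.3 kcal/mol in electronic energy above the reactant at its lowest located minimum at PBE0-D3(BJ)/def2-TZVP//B3LYP-D3(BJ)/def2-SVP in the gas phase. For the step as a whole you get a reaction energy in electronic energy between the separate, relaxed molecules of the two sides at PBE0-D3(BJ)/def2-TZVP//B3LYP-D3(BJ)/def2-SVP in the gas phase that comes to 3.7 kcal/mol. One shift remains to read. In electronic energy in the gas phase, the change from B3LYP-D3(BJ)/def2-SVP to PBE0-D3(BJ)/def2-TZVP//B3LYP-D3(BJ)/def2-SVP raises the barrier, counted from the reactant at its lowest located minimum, by 4.5 kcal/mol.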